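Note to self on this step. Start with what the forecaster could see: the structures, the bonds that change, the level, the medium and the question. No number of the calculation reached it.

The step, with labels on the reacting atoms: `c1cc([C:2]([CH:8]=[C:1]=[O:6])=[O:5])co1.[CH2:4]=[O:7]>>c1cc([C:2]2=[CH:8][C:1](=[O:6])[O:7][CH2:4][O:5]2)co1`. The step drawn here, read from left to right, is a [4+2] cycloaddition of an alpha-oxoketene with a carbonyl compound to a 1,3-dioxin-4-one. Partner A is `[O:6]=[C:1]=[CH:8][C:2](=[O:5])c1ccoc1`, which bears C1, C2, O5, O6 and C8, and partner B is `[CH2:4]=[O:7]`, which bears C4 and O7.

Reading the labels off: in partner A, C2 carries the furan ring and is doubly bonded to O5. C2 is also joined to C8, which is doubly bonded to C1, and C1 is doubly bonded to O6. Partner B has one double bond, between C4 and O7. Two bonds form as drawn, O5-C4 and C1-O7, and they tie the ends of the chain O5, C2, C8, C1 to the two atoms of partner B. C2-C8 rises to a double bond, while O5-C2, C8-C1 and C4-O7 each drop to a single bond. The product ring has six atoms, two of them oxygens, and the furan ring stays on as a substituent. In that product C4 carries two hydrogens and lies between O5 and O7, and C1 is still doubly bonded to O6.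

The forecaster pictured the four atoms from O5 to C1 as one unit adding across the double bond of partner B. It reasoned that C1 would be strongly electrophilic, sitting between a cumulated carbonyl and the conjugated enone. It expected O7 to be the nucleophilic end of partner B. The C1-O7 contact should then be advanced at the transition state. O5-C4 should lag and stay long, since it would pair a weakly nucleophilic carbonyl oxygen with the carbon of partner B. The forecaster assumed that the furan ring would help slightly by making O5 more willing. The forecaster judged that losing the cumulene would be set against a new ring and two strong carbon-oxygen bonds. From that balance it guessed a barrier in enthalpy. It guessed a length for each contact, with C1-O7 the shorter of the two. It concluded that the transition state would lie at a central position between reactants and product.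

Now the calculation, one item at a time. What follows is enthalpy at ωB97M-V/def2-TZVP on geometries from B3LYP-D3(BJ)/def2-SVP in the gas phase wherever nothing else is named, with each barrier counted from the separated molecules.

How high is the saddle point? The climb comes out as a barrier in enthalpy above the separated molecules at ωB97M-V/def2-TZVP//B3LYP-D3(BJ)/def2-SVP in the gas phase that comes to 4.0 kcal/mol. The blind forecast of 18.0 kcal/mol for the barrier in enthalpy above the separated molecules at ωB97M-V/def2-TZVP//B3LYP-D3(BJ)/def2-SVP in the gas phase came out 14.0 kcal/mol too high. Over the whole step the calculation has a -30.7 kcal/mol reaction energy in enthalpy between the separate, relaxed molecules of the two sides at ωB97M-V/def2-TZVP//B3LYP-D3(BJ)/def2-SVP in the gas phase.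

What does reaching the saddle point ask of the two molecules? Distortion comes next: the electronic distortion energy of partner B at B3LYP-D3(BJ)/def2-SVP in the gas phase, 1.0 kcal/mol, is smaller than that of partner A, 9.2 kcal/mol. Beside that stands an electronic interaction energy of -12.9 kcal/mol between the two distorted partners at the transition state at B3LYP-D3(BJ)/def2-SVP in the gas phase. On the frontier orbitals, the gap from the HOMO of partner A to the LUMO of partner B at B3LYP-D3(BJ)/def2-SVP, 5.6 eV, and the gap from the HOMO of partner B to the LUMO of partner A at B3LYP-D3(BJ)/def2-SVP, 5.7 eV, are about the same.

Next the geometry of the saddle point, contact by contact. The optimised structure has a C1-O7 distance of 2.20 Å at the transition state. The forecast of 1.85 Å for C1-O7 came out 0.35 Å too short. The other contact comes in with an O5-C4 distance of 2.20 Å. The forecast of 2.30 Å for O5-C4 came out 0.10 Å too long, which counts as a hit. The closed ring carries an O5-C4 distance of 1.42 Å at the product end of the path and a C1-O7 distance of 1.39 Å.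

Bond orders give another view of the same point. By bond order is meant the Wiberg bond order in the IAO basis, by charge the IAO charge, at B3LYP-D3(BJ)/def2-SVP. The two new contacts stand at a bond order of 0.17 for O5-C4 at the transition state and a bond order of 0.15 for C1-O7. Inside partner A the structure has a bond order of 1.15 for C2-C8, a bond order of 1.62 for O5-C2 and a bond order of 1.50 for C8-C1. The carbonyl of partner B shows a bond order of 1.78 for C4-O7, and the ketene carbonyl shows a bond order of 2.08 for O6-C1.

How far have the two new bonds come at the saddle point? O5-C4 has made 15% of its change in bond order, and C1-O7 has made 15% of its change in bond order. C1-O7 and O5-C4 are about equally far along at the transition state. The forecast that C1-O7 would lead and O5-C4 would lag does not hold. On the position of the saddle point along the path, the blind forecast that the transition state would be central does not hold: the transition state is early.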